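Which bonds are broken and made in `COc1ccc([C:8]2=[C:6](C)[C:4](=O)[C:1](=[O:2])[N:9]2C)cc1>>COc1ccc(/[C:8]([C:6](C)=[C:4]=O)=[N:9]\C)cc1.[C-:1]#[O+:2]`, and what barrier does this step carry?

As drawn, from left to right, this step is a loss of carbon monoxide from a pyrrole-2,3-dione to an imidoylketene.

Two bonds have to break, N9-C1 and C1-C4, and every bond made in the step is a change of order between atoms already joined. Both breaking bonds end at C1.

The reactant `COc1ccc([C:8]2=[C:6](C)[C:4](=O)[C:1](=[O:2])[N:9]2C)cc1` has a ring of five atoms: N9, C1, C4, C6 and C8, with N9-C8 closing it. C1 is a carbonyl carbon, doubly bonded to O2 and joined to N9 on one side and to C4 on the other. C4 is a second carbonyl carbon, bearing its own oxygen and joined to C6. C6 carries a methyl group and is doubly bonded to C8. C8 carries a phenyl ring with a methoxy group para to the point of attachment, and N9 carries a methyl group.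

In the open-chain product `COc1ccc(/[C:8]([C:6](C)=[C:4]=O)=[N:9]\C)cc1` the ring is gone. C4-C6 rises to a double bond, and C4 now bears double bonds to C6 and to its oxygen, which makes the ketene unit. C6-C8 drops to a single bond. N9-C8 rises to a double bond, the new imine unit, and N9 bears its methyl group and that double bond. The second product, `[C-:1]#[O+:2]`, has C1 and O2 joined by a triple bond, with a formal negative charge on C1 and a formal positive charge on O2.

The two barriers are taken from the reactant at its lowest located minimum; one level serves throughout, B3LYP-D3(BJ)/def2-SVP, for geometries and harmonic frequencies too; free energies are for an ideal gas at 1 atm, 298.15 K; in this class one molecule passes through the saddle point.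

The Gibbs free energy of activation is the electronic barrier plus the changes in zero-point energy and thermal enthalpy, plus the entropy term, which is minus the temperature times the change in entropy.

In free energy the barrier of this step reads 46.4 kcal/mol, in electronic energy 51.3 kcal/mol: they differ by the correction, -4.9 kcal/mol.

In the 220 steps counted for this class the median correction is -4.9 kcal/mol, four in five from -5.5 kcal/mol to -4.2 kcal/mol; this step's correction lies inside that range.

For a further step of the class: its electronic barrier less 4.9 kcal/mol, margin 0.7 kcal/mol: enough in at least four of five counted steps.

Applied here the rule yields 46.4 kcal/mol, the calculation 46.4 kcal/mol; that leaves 0.0 kcal/mol, which is inside the margin.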